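Bonds to track in `C[Si](C)(C)c1cccc(-[c:6]2[n:9][s:5][c:8](=O)[o:2]2)c1>>C[Si](C)(C)c1cccc([C:6]#[N+:9][S-:5])c1.O=[C:8]=[O:2]`: C6-O2 and S5-C8 are the two that break, nothing forms between atoms that started apart, and C6-N9 and C8-O2 are the pairs that stay joined and change order. The step drawn here, read from left to right, is a loss of carbon dioxide from a 1,3,4-oxathiazol-2-one to a nitrile sulfide.

Reactant first, as a note to self. `C[Si](C)(C)c1cccc(-[c:6]2[n:9][s:5][c:8](=O)[o:2]2)c1` is a benzene ring with two substituents meta to each other: a trimethylsilyl group, which is three methyl groups on one silicon, and a five-membered heterocycle attached through C6. Going round the heterocycle from C6, the atoms are N9, S5, C8 and O2, and O2 closes back onto C6. That makes two carbons, one nitrogen, one sulfur and one oxygen in the ring. C6 bears the benzene ring. N9 has no substituent and sits between C6 and S5. S5 has two neighbours, N9 and C8. C8 sits between S5 and O2 and bears an exocyclic carbonyl oxygen, which carries no label. The benzene ring and the silyl group are drawn identically on both sides of the arrow.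

Cutting C6-O2 and S5-C8 opens the heterocycle at two places, so it falls into two fragments: C6, N9 and S5 in one, C8, O2 and the carbonyl oxygen in the other. The nitrogen-sulfur link stays in place. In `C[Si](C)(C)c1cccc([C:6]#[N+:9][S-:5])c1`, C6-N9 is drawn as a triple bond, N9 carries a formal positive charge, and S5 is terminal with a formal negative charge. In `O=[C:8]=[O:2]`, C8 has a double bond to O2 and another to the carbonyl oxygen.

Both barriers are electronic energies in the gas phase, counted from the reactant at its lowest located minimum, on geometries from B3LYP-D3(BJ)/def2-SVP. From B3LYP-D3(BJ)/def2-SVP to ωB97M-V/def2-TZVP this step's barrier goes from 33.4 kcal/mol to 40.9 kcal/mol: by +7.5 kcal/mol. Its class, 97 steps computed alike, has a median of +7.5 kcal/mol for that change, with eight of ten from +6.5 kcal/mol to +8.0 kcal/mol: this step lies inside that span. In eight of ten or more of these steps the class's median, added to the barrier at B3LYP-D3(BJ)/def2-SVP, gave the barrier at ωB97M-V/def2-TZVP to within 1.0 kcal/mol: on a next step of the class computed alike allow for that much. For this step the sum is 40.9 kcal/mol and the barrier at ωB97M-V/def2-TZVP 40.9 kcal/mol: 0.0 kcal/mol apart, within the allowance.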